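Which number do I quote as the barrier of this step, when the calculation offers so many of them?

Look at the ring of five atoms in which the bonds change: `C=CC[N+:4](=[CH2:1])[O-:3].OC[C:5]#[CH:7]>>C=CC[N:4]1[CH2:1][C:5](CO)=[CH:7][O:3]1`. C1, N4 and O3 belong to one molecule, C5 and C7 to the other, and C5 carries the hydroxymethyl group. The step drawn here, read from left to right, is a 1,3-dipolar cycloaddition of a nitrone to an alkyne. C1-C5 forms, O3-C7 forms, C1-N4 drops to a single bond, and C5-C7 drops from a triple to a double bond.

So there is one saddle point to talk about. How high does it stand? What becomes of that height when the kind of energy changes, when the level of theory changes, and when a continuum solvent enters?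

A barrier needs a convention before it means anything: unless something else is named, an energy here is an electronic energy at ωB97M-V/def2-TZVP on geometries from B3LYP-D3(BJ)/def2-SVP in the gas phase, and a barrier is counted from the separated molecules. On those terms the saddle point has a 12.3 kcal/mol barrier in electronic energy above the separated molecules at ωB97M-V/def2-TZVP//B3LYP-D3(BJ)/def2-SVP in the gas phase.

Now walk away from that bare electronic energy, one kind at a time. The first correction leaves a 13.6 kcal/mol barrier in electronic energy with zero-point energy above the separated molecules at ωB97M-V/def2-TZVP//B3LYP-D3(BJ)/def2-SVP in the gas phase. Next comes a 13.0 kcal/mol barrier in enthalpy above the separated molecules at ωB97M-V/def2-TZVP//B3LYP-D3(BJ)/def2-SVP in the gas phase.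

The next quantity is the one that enters the rate constant of transition state theory: the difference between the saddle point and the starting molecules at a chosen temperature and standard state.

The calculation then reaches a 25.7 kcal/mol barrier in free energy (harmonic, 1 atm) above the separated molecules at ωB97M-V/def2-TZVP//B3LYP-D3(BJ)/def2-SVP in the gas phase. Seen from the level of the geometries, going from electronic energy to free energy (harmonic, 1 atm) at B3LYP-D3(BJ)/def2-SVP in the gas phase raises the barrier, counted from the separated molecules, by 13.4 kcal/mol. The Grimme treatment of the low modes brings a 26.4 kcal/mol barrier in free energy (low modes after Grimme, 1 atm) above the separated molecules at ωB97M-V/def2-TZVP//B3LYP-D3(BJ)/def2-SVP in the gas phase. A change of standard state brings a 23.8 kcal/mol barrier in free energy (harmonic, 1 M) above the separated molecules at ωB97M-V/def2-TZVP//B3LYP-D3(BJ)/def2-SVP in the gas phase and a 24.5 kcal/mol barrier in free energy (low modes after Grimme, 1 M) above the separated molecules at ωB97M-V/def2-TZVP//B3LYP-D3(BJ)/def2-SVP in the gas phase.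

Now hold the geometries still and vary only the level of theory. With the saddle point and the minima on both sides kept as optimised at B3LYP-D3(BJ)/def2-SVP, the barrier in electronic energy above the separated molecules in the gas phase comes to 7.2 kcal/mol at B3LYP-D3(BJ)/def2-SVP, 6.2 kcal/mol at B3LYP-D3(BJ)/6-31G(d), 5.7 kcal/mol at PBE0-D3(BJ)/def2-SVP and 12.3 kcal/mol at ωB97M-V/def2-TZVP. Two of these also stand as shifts: going from B3LYP-D3(BJ)/def2-SVP to PBE0-D3(BJ)/def2-SVP//B3LYP-D3(BJ)/def2-SVP, in electronic energy in the gas phase, lowers the barrier, counted from the separated molecules, by 1.5 kcal/mol, and going from B3LYP-D3(BJ)/def2-SVP to B3LYP-D3(BJ)/6-31G(d)//B3LYP-D3(BJ)/def2-SVP, in electronic energy in the gas phase, moves the barrier, counted from the separated molecules, by 1.0 kcal/mol, which counts as about the same.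

Last come the continuum solvents. For acetonitrile, going from the gas phase to a conductor-like polarizable continuum model of acetonitrile at B3LYP-D3(BJ)/def2-SVP, in electronic energy, raises the barrier, counted from the separated molecules, by 3.2 kcal/mol, and going from the gas phase to the SMD (solvation model based on density) continuum model of acetonitrile at B3LYP-D3(BJ)/def2-SVP, in electronic energy, raises the barrier, counted from the separated molecules, by 2.3 kcal/mol. For toluene, going from the gas phase to a conductor-like polarizable continuum model of toluene at B3LYP-D3(BJ)/def2-SVP, in electronic energy, raises the barrier, counted from the separated molecules, by 1.8 kcal/mol, and going from the gas phase to the SMD (solvation model based on density) continuum model of toluene at B3LYP-D3(BJ)/def2-SVP, in electronic energy, raises the barrier, counted from the separated molecules, by 1.3 kcal/mol.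

Each of these barriers belongs to one and the same saddle point. And where does the step lead?

The step has a -45.7 kcal/mol reaction energy in electronic energy between the minima at the two ends of the path at ωB97M-V/def2-TZVP//B3LYP-D3(BJ)/def2-SVP in the gas phase. It also has a -44.5 kcal/mol reaction energy in electronic energy between the minima at the two ends of the path at B3LYP-D3(BJ)/def2-SVP in the gas phase.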